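Let us start with what is drawn. In `CC(=O)[C:7]#[N+:2][O-:4]` the carbon C7 carries an acetyl group and is joined to N2, which bears the formal positive charge beside the negatively charged O4. In `CC(C)[C:8]#[CH:5]` the carbon C8 carries an isopropyl group, and C5 carries a hydrogen. C7-C8 forms and O4-C5 forms, and the five-membered ring of `CC(=O)c1nocc1C(C)C` results.

What would one say from the structures alone? The forecaster reasoned that the acetyl group should make the nitrile oxide the acceptor and the alkyl-substituted alkyne the donor. It reasoned that this pairing should bring the barrier down somewhat, while the alkyne would remain an ordinary partner. The forecaster thought that bending the two linear partners would be the main cost. For the reaction energy, the forecaster argued that two pi bonds would be traded for two sigma bonds, and that the ring and its conjugation with the acetyl group should add further stabilisation.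

Now we need numbers, and a convention for them: energies are given in electronic energy at ωB97M-V/def2-TZVP//B3LYP-D3(BJ)/def2-SVP in the gas phase, unless something else is named, and a barrier is counted from the separated molecules. For the saddle point we write on the board a 13.1 kcal/mol barrier in electronic energy above the separated molecules at ωB97M-V/def2-TZVP//B3LYP-D3(BJ)/def2-SVP in the gas phase. The blind forecast of 12.0 kcal/mol for the barrier in electronic energy above the separated molecules at ωB97M-V/def2-TZVP//B3LYP-D3(BJ)/def2-SVP in the gas phase came out 1.1 kcal/mol too low, which counts as a hit. On the product side, the blind forecast of -70.0 kcal/mol for the reaction energy in electronic energy between the separate, relaxed molecules of the two sides at ωB97M-V/def2-TZVP//B3LYP-D3(BJ)/def2-SVP in the gas phase came out 17.0 kcal/mol too high.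

Next we walk through the kinds of energy. With the vibrations included, going from electronic energy to electronic energy with zero-point energy at B3LYP-D3(BJ)/def2-SVP in the gas phase moves the barrier, counted from the separated molecules, by 0.7 kcal/mol, which counts as about the same. One step on, going from electronic energy to enthalpy at B3LYP-D3(BJ)/def2-SVP in the gas phase moves the barrier, counted from the separated molecules, by 0.3 kcal/mol, which counts as about the same. Then the free energy: going from electronic energy to free energy (harmonic, 1 atm) at B3LYP-D3(BJ)/def2-SVP in the gas phase raises the barrier, counted from the separated molecules, by 13.4 kcal/mol. The treatment of low modes after Grimme places each vibration's entropy between that of a harmonic oscillator and that of a free rotor, closer to the rotor the softer the vibration, while zero-point energy and enthalpy stay harmonic. With it we get a 27.0 kcal/mol barrier in free energy (low modes after Grimme, 1 atm) above the separated molecules at ωB97M-V/def2-TZVP//B3LYP-D3(BJ)/def2-SVP in the gas phase. Changing the standard state, the harmonic treatment yields a 24.6 kcal/mol barrier in free energy (harmonic, 1 M) above the separated molecules at ωB97M-V/def2-TZVP//B3LYP-D3(BJ)/def2-SVP in the gas phase.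

We keep the geometries and change the level: the barrier in electronic energy above the separated molecules in the gas phase, always with the saddle point and the minima on both sides as optimised at B3LYP-D3(BJ)/def2-SVP, comes to 8.0 kcal/mol at B3LYP-D3(BJ)/def2-SVP, 12.7 kcal/mol at B3LYP/6-31G(d), 5.9 kcal/mol at B3LYP-D3(BJ)/6-31G(d), 12.3 kcal/mol at ωB97X-D/def2-SVP and 13.1 kcal/mol at ωB97M-V/def2-TZVP. Finally the surroundings. For toluene, going from the gas phase to the SMD (solvation model based on density) continuum model of toluene at B3LYP-D3(BJ)/def2-SVP, in electronic energy, raises the barrier, counted from the separated molecules, by 2.3 kcal/mol. For acetonitrile, going from the gas phase to the SMD (solvation model based on density) continuum model of acetonitrile at B3LYP-D3(BJ)/def2-SVP, in electronic energy, raises the barrier, counted from the separated molecules, by 3.0 kcal/mol.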